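Note to self, start with the groups on the drawing: in `CC(C)(C)/[CH:7]=[CH:1]/[C+](Cl)[CH:6]=[CH2:8]>>CC(C)(C)[C@@H:7]1[CH2:8][CH+:6]C(Cl)=[CH:1]1` a tert-butyl group sits on C7, one end of the chain, and a chlorine sits on the unlabelled carbon in the middle of the chain. The step drawn here, read from left to right, is a 4 pi electrocyclic ring closure of a pentadienyl cation. Reactant `CC(C)(C)/[CH:7]=[CH:1]/[C+](Cl)[CH:6]=[CH2:8]`: an open chain of five carbons, running C7, C1, the chlorine-bearing carbon, C6, C8. C7 holds one hydrogen besides the tert-butyl group and is double-bonded to C1, which holds one hydrogen. The central carbon holds the chlorine and the formal positive charge and no hydrogen. On its other side comes C6 with one hydrogen, double-bonded to C8, a methylene end with two hydrogens and no other group. The two chain ends are C7 and C8. One bond forms, C8-C7, and it joins those two ends, so a ring closes. C8-C6 drops to a single bond. C1-C7 drops to a single bond. Nothing leaves: the chlorine and the tert-butyl group stay on their carbons. Product `CC(C)(C)[C@@H:7]1[CH2:8][CH+:6]C(Cl)=[CH:1]1`: a five-membered carbon ring, new through C8-C7. C7 is now a stereocentre, bearing the tert-butyl group and one hydrogen, and C8 is a ring methylene. The chlorine-bearing carbon now has its double bond to C1, and the formal positive charge stands on C6, which keeps its one hydrogen. The geometries come from B3LYP-D3(BJ)/def2-SVP; the barriers, electronic energies in the gas phase, count from the reactant at its lowest located minimum. This step's barrier is 17.5 kcal/mol at B3LYP-D3(BJ)/def2-SVP and 17.1 kcal/mol at B3LYP-D3(BJ)/def2-TZVP: it moves by -0.4 kcal/mol. Of its class 188 steps are computed alike: for them that move has a median of 0.0 kcal/mol, and eight of ten lie between -0.8 kcal/mol and +0.4 kcal/mol: this step lies inside that span. Between B3LYP-D3(BJ)/def2-SVP and B3LYP-D3(BJ)/def2-TZVP the class's median move is small, 0.0 kcal/mol: on a next step of this class computed alike it is the allowance that counts: 0.8 kcal/mol around the barrier at B3LYP-D3(BJ)/def2-SVP with the median added, as in eight of ten or more of these steps. This step's own sum, 17.5 kcal/mol, misses its barrier at B3LYP-D3(BJ)/def2-TZVP by 0.4 kcal/mol: within the allowance; with nothing added the two barriers lie 0.4 kcal/mol apart; this step is itself among the 188 steps counted.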